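Which bonds change in this step, and what does its barrier come to in two kinds of calculation?

Start with the groups on the reacting atoms, which you can read straight off the reaction as drawn: `C[N-:9][N+:5]#[C:1]C(F)(F)F.C[Se][CH:2]=[CH2:7]>>C[Se][C@H:2]1[N:9](C)[N:5]=[C:1](C(F)(F)F)[CH2:7]1`. As drawn, from left to right, this step is a 1,3-dipolar cycloaddition of a nitrile imine to an alkene.

The left-hand molecule is a chain of three reacting atoms: C1, N5 and N9. C1 carries a trifluoromethyl group and is joined by a triple bond to N5, which carries the formal positive charge. N5 is joined by a single bond to N9, which carries the formal negative charge and a methyl group. The partner is an alkene with a double bond between C2 and C7. C2 carries one hydrogen and a selenium atom, and that selenium carries a methyl group. C7 is a methylene end with two hydrogens.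

Now pair the ends of the two molecules. C1, the carbon with the trifluoromethyl group, meets the methylene end: C1-C7 forms. N9, the nitrogen with the methyl group, meets the carbon that bears selenium: N9-C2 forms. In the same step, C7-C2 drops to a single bond and C1-N5 drops to a double bond. At the saddle point the reacting atoms form a ring of five atoms.

The product is a neutral five-membered ring with both formal charges gone. C2 is its new stereocentre and now bears the selenium group, a hydrogen, N9 and C7.

The geometries come from B3LYP-D3(BJ)/def2-SVP; the barriers, electronic energies in the gas phase, count from the complex of the two partners. The two molecules first bind to a complex that lies 7.9 kcal/mol below them at B3LYP-D3(BJ)/def2-SVP; from the separated molecules the saddle point stands at 0.0 kcal/mol: the barriers here count from the complex, where the climb starts. One caution: in a basis of this size each partner borrows the other's basis functions once the two are close, which lowers the complex and the transition state by a few kcal/mol against the separated molecules (basis-set superposition). Between B3LYP-D3(BJ)/def2-SVP and B3LYP-D3(BJ)/def2-TZVP this step's barrier moves by +0.8 kcal/mol: from 7.9 kcal/mol to 8.7 kcal/mol. That move has a median of +0.7 kcal/mol in its class (285 steps computed alike) and runs from +0.1 kcal/mol to +1.5 kcal/mol in eight of ten: this step lies inside that span. For a next step of this class computed alike: add the class's median to the barrier at B3LYP-D3(BJ)/def2-SVP and allow for 0.8 kcal/mol: in eight of ten or more of these steps the sum lay that near the barrier at B3LYP-D3(BJ)/def2-TZVP. On this step itself 7.9 kcal/mol with the median added gives 8.6 kcal/mol, 0.1 kcal/mol from the 8.7 kcal/mol at B3LYP-D3(BJ)/def2-TZVP: within that allowance; with nothing added the two barriers lie 0.8 kcal/mol apart; this step is one of the 285 steps counted.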